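Start with what the drawings show, and claim nothing beyond them. The acetoxymethyl member is `O=[C:3]=[C:9](Cl)Cl.CC(=O)OCC[C:5]#[CH:2]>>CC(=O)OCC[C:5]1=[CH:2][C:9](Cl)(Cl)[C:3]1=O`, and the dimethylcarbamoyl member is `O=[C:3]=[C:9](Cl)Cl.CN(C)C(=O)C[C:5]#[CH:2]>>CN(C)C(=O)C[C:5]1=[CH:2][C:9](Cl)(Cl)[C:3]1=O`. The partner `O=[C:3]=[C:9](Cl)Cl` is the same in both, with two chlorines on C9 and the oxygen on C3. On the alkyne side, C2 bears a hydrogen and C5 a methylene group in both members. C9-C2 and C3-C5 are the two new bonds, and they close a ring.

The one change sits on that methylene: an acetoxymethyl group in one member, a dimethylcarbamoyl group in the other. It stands on neither atom of a new bond, but one atom away from C5. What has to be known? Does a group placed there reach the barrier at all? Does it reach the new bonds? Does it reach the energy of the finished ring?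

The barrier comes first, and its terms need stating. The setting, unless another is named: electronic energy, ωB97M-V/def2-TZVP//B3LYP-D3(BJ)/def2-SVP, the gas phase, with a barrier measured from the separated molecules. How high is each barrier, then? From the acetoxymethyl member to the dimethylcarbamoyl member the barrier in electronic energy above the separated molecules at ωB97M-V/def2-TZVP//B3LYP-D3(BJ)/def2-SVP in the gas phase goes up by 1.1 kcal/mol, from 16.7 kcal/mol to 17.8 kcal/mol.

A barrier is a single figure. The next thing to establish is how far each new bond has come at each saddle point. By bond order is meant the Wiberg bond order in the IAO basis, by charge the IAO charge, at B3LYP-D3(BJ)/def2-SVP. The change stands one atom from C5, and the bond to ask about now is C3-C5, then C9-C2. Has one of them come further than the other, and is it the same one in each member? C3-C5 is further along than C9-C2 at the transition state of the acetoxymethyl member, and at the transition state of the dimethylcarbamoyl member, C3-C5 is further along than C9-C2. Where on the path do these saddle points stand? The transition state is early in both members.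

A sceptic still wants the finer figures. Do the bond shares and the charges on C9, C3, C5 and C2 tell the two members apart? The two members are about the same in the share of its change in bond order that C9-C2 has made, the share of its change in bond order that C3-C5 has made, the charge on C9, the charge on C3, the charge on C5 and the charge on C2, all at the transition state.

Where does the step end? The reaction energy in electronic energy between the separate, relaxed molecules of the two sides at ωB97M-V/def2-TZVP//B3LYP-D3(BJ)/def2-SVP in the gas phase for the acetoxymethyl member, -56.7 kcal/mol, and that for the dimethylcarbamoyl member, -56.4 kcal/mol, are about the same.

One check remains: the same pair of barriers, taken at the level used for the geometries. The barrier in electronic energy above the separated molecules at B3LYP-D3(BJ)/def2-SVP in the gas phase for the acetoxymethyl member, 8.4 kcal/mol, is lower than that for the dimethylcarbamoyl member, 10.7 kcal/mol.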